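`COc1ccc(C[C@@H]2COc3ccccc3[C:6]2=[O:7])cc1.[IrH+:1]<-1<-2<-3<-45(<-[c]6([c]1(C)[c-]4([c]3(C)[c]26C)C)C)<-[NH2:5]CC[N:4]5S(c1ccc(cc1)C)(=O)=O`

I start with the organic partner, a chromanone. Its ketone C6-O7 sits in a six-membered ring that holds an ether oxygen and is fused to a benzene ring, and a para-methoxybenzyl group sits on the carbon beside C6. No bond ties it to Ir1. Here is my step, chromanone and iridium hydride complex: `COc1ccc(C[C@@H]2COc3ccccc3[C:6]2=[O:7])cc1.[IrH+:1]<-1<-2<-3<-45(<-[c]6([c]1(C)[c-]4([c]3(C)[c]26C)C)C)<-[NH2:5]CC[N:4]5S(c1ccc(cc1)C)(=O)=O>>COc1ccc(C[C@@H]2COc3ccccc3[C@@H:6]2[OH:7])cc1.[Ir+:1]<-1<-2<-3<-45([N:4](S(=O)(c6ccc(cc6)C)=O)CC[NH:5]5)<-[c]5([c]1([c-]4(C)[c]2([c]35C)C)C)C`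

The step is the reduction of a carbonyl group by an iridium hydride and the amine bound beside it. I look at the metal next. In the starting complex Ir1 bears pentamethylcyclopentadienyl and a tosylated ethylenediamine. H1 sits on Ir1 and H5 on N5. The whole is neutral, as the charges drawn on the metal and on its ring cancel. A neural network potential named OrbMol v2 gave the energies and geometries. I mark the moving atoms. By the drawing, C6-H1 and O7-H5 form while Ir1-H1 and N5-H5 break. At the start and at the end the two molecules lie together as a single complex. The aromatic ring on C6 points away from the ring ligand of Ir1, and the opposite arrangement was not computed.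

The forecaster had the drawing, the kind of step, the method and a note on the starting form, and no number. The forecaster took H1 as the hydridic partner and H5 as the acidic one, and it pictured a concerted but uneven passage through a six-membered ring, with H1 reaching C6 first and H5 following as charge built on O7. It reasoned that the electron-rich ring ligand pushed density onto the metal and made the hydride a good donor, though it judged the metal-hydrogen bond of this heavy element strong and costly. It expected the sulfonyl group on N4 to draw charge away, which helped the amido form at the end and made H5 more acidic. It judged C6 a weaker electrophile, as the carbonyl was conjugated with the fused aromatic ring and the ring oxygen donated into it. It expected only slight steric clash, and it thought a soft contact between the arene and the methyl groups might help. It reasoned that a barrier counted from a hydrogen-bonded start was counted from a stabilised complex. It weighed the lost carbonyl pi bond and the unsaturated metal against the new carbon-hydrogen and oxygen-hydrogen bonds, and it expected a slightly uphill step with a roughly central, slightly late hydride.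

Now the calculation, and I follow the hydride first. Ir1-H1 is 1.60 Å at the start and 1.96 Å at the transition state. At the saddle point C6-H1 is 1.30 Å, at the end 1.10 Å. The hydride still bridges metal and carbon at the transition state, nearer to carbon, while the proton is on the move. The angle Ir1-H1-C6 is 144° at the saddle point. I check the forecast here. The forecast of 1.50 Å for C6-H1 at the saddle point ended up 0.20 Å too long. For Ir1-H1 in the transition state the guess came to 1.74 Å, 0.22 Å too short.

I turn to the proton. At the start N5-H5 is 1.02 Å, at the transition state 1.10 Å. O7-H5 is 0.98 Å at the end. The saddle-point length of O7-H5 is left out, as the method fixes it less well. At the transition state the angle N5-H5-O7 comes to 164°. At the transition state O7-C6 comes to 1.31 Å; it is 1.22 Å at the start and 1.41 Å at the end. I glance at the metal. Ir1-N5 passes from 2.14 Å through 2.11 Å at the saddle point to 1.99 Å. At the start Ir1-N4 is 2.12 Å, at the saddle point 2.08 Å, at the end 2.01 Å.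

Energies come last. OrbMol v2 approximates ωB97M-V/def2-TZVPD, and a small network taught at that level on like steps corrected the electronic energies. Electronic energies contain no zero-point energy, and a hydrogen moves in this step. The measure is gas-phase electronic energy, from the starting form. I find a saddle point 27.6 kcal/mol above the start. Only one starting arrangement and conformer of the partners was followed. For the barrier the guess came to 11.0 kcal/mol, 16.6 kcal/mol too low. Counted from the start, the final form is 7.0 kcal/mol higher. The forecast of 3.0 kcal/mol for the end minus the start was 4.0 kcal/mol too low.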